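What sits on the reacting atoms? The step as drawn is `[CH:8]#[N+:5][CH2-:1].C1CC[C:4](C2CC2)=[CH:2]C1>>C1CC[C@:4]2(C3CC3)[CH:8]=[N:5][CH2:1][C@@H:2]2C1`. In the first partner, C1 is a methylene end with the formal negative charge, and N5 carries the formal positive charge and links C1 to C8, which bears one hydrogen. In the second partner, C4 carries the cyclopropyl group and a ring carbon, while C2 carries one hydrogen and a ring carbon. C4-C2 is the double bond of a six-membered ring.

Which bonds must change? C8-C4 forms, C1-C2 forms, C8-N5 drops from a triple to a double bond, and C4-C2 drops to a single bond. The product holds a five-membered ring with a carbon-nitrogen double bond, fused to the six-membered ring. C4 keeps its cyclopropyl group and becomes a quaternary carbon, and C1 stays a methylene group, now between N5 and C2. As drawn, from left to right, this step is a 1,3-dipolar cycloaddition of a nitrile ylide to an alkene.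

What would one expect from these structures? The forecaster reasoned that the dipole would be high in energy. It reasoned that the reaction should release energy, with two strong carbon-carbon bonds gained at the cost of a weak alkene pi bond and an unstable dipolar arrangement. It expected the C8 end to meet resistance at C4 from the cyclopropyl group and the ring carbon there. The forecaster argued that the alkyl groups would not favour the methylene end, which it took, probably mistakenly, for the nucleophilic end; in this nitrile ylide that is more likely C8. The forecaster judged that the cyclopropyl group would partly compensate.

How high is the climb? What follows is electronic energy at ωB97M-V/def2-TZVP on geometries from B3LYP-D3(BJ)/def2-SVP in the gas phase, with each barrier counted from the separated molecules, wherever nothing else is named. The calculation finds a 12.1 kcal/mol barrier above the separated molecules, in electronic energy at ωB97M-V/def2-TZVP//B3LYP-D3(BJ)/def2-SVP in the gas phase. The blind forecast of 12.0 kcal/mol for the barrier in electronic energy above the separated molecules at ωB97M-V/def2-TZVP//B3LYP-D3(BJ)/def2-SVP in the gas phase proved 0.1 kcal/mol too low, which counts as a hit.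

What happens to that number as the kind of energy changes? Zero-point energy is the vibrational energy that a molecule retains even in its lowest state. With it included, the climb comes out as a 13.5 kcal/mol barrier above the separated molecules, in electronic energy with zero-point energy at ωB97M-V/def2-TZVP//B3LYP-D3(BJ)/def2-SVP in the gas phase. Enthalpy brings a 12.8 kcal/mol barrier above the separated molecules, in enthalpy at ωB97M-V/def2-TZVP//B3LYP-D3(BJ)/def2-SVP in the gas phase. For free energy, the saddle point stands at a 25.7 kcal/mol barrier above the separated molecules, in free energy (harmonic, 1 atm) at ωB97M-V/def2-TZVP//B3LYP-D3(BJ)/def2-SVP in the gas phase. The treatment of low modes appears in a 25.9 kcal/mol barrier above the separated molecules, in free energy (low modes after Grimme, 1 atm) at ωB97M-V/def2-TZVP//B3LYP-D3(BJ)/def2-SVP in the gas phase. The other standard state appears in a 23.8 kcal/mol barrier above the separated molecules, in free energy (harmonic, 1 M) at ωB97M-V/def2-TZVP//B3LYP-D3(BJ)/def2-SVP in the gas phase and in a 24.1 kcal/mol barrier above the separated molecules, in free energy (low modes after Grimme, 1 M) at ωB97M-V/def2-TZVP//B3LYP-D3(BJ)/def2-SVP in the gas phase.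

From where is the climb counted? The two partners also form a complex, and that minimum is a starting point of its own. From there the saddle point stands at a 16.2 kcal/mol barrier above the complex of the two partners, in electronic energy at ωB97M-V/def2-TZVP//B3LYP-D3(BJ)/def2-SVP in the gas phase. The same start in free energy shows a 19.9 kcal/mol barrier above the complex of the two partners, in free energy (harmonic, 1 atm) at ωB97M-V/def2-TZVP//B3LYP-D3(BJ)/def2-SVP in the gas phase. Counted from the complex of the two partners the barrier in electronic energy at B3LYP-D3(BJ)/def2-SVP in the gas phase is 5.4 kcal/mol higher than counted from the separated molecules. One caution: in a basis of this size each partner borrows the other's basis functions once the two are close, which lowers the complex and the transition state by a few kcal/mol against the separated molecules (basis-set superposition).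

Where does the step lead? The path closes with a -67.2 kcal/mol reaction energy between the minima at the two ends of the path, in electronic energy at ωB97M-V/def2-TZVP//B3LYP-D3(BJ)/def2-SVP in the gas phase. The step also has a -58.8 kcal/mol reaction energy between the minima at the two ends of the path, in electronic energy at B3LYP-D3(BJ)/def2-SVP in the gas phase. The two sides show a -72.8 kcal/mol reaction energy between the separate, relaxed molecules of the two sides, in electronic energy at ωB97M-V/def2-TZVP//B3LYP-D3(BJ)/def2-SVP in the gas phase. The blind forecast of -58.0 kcal/mol for the reaction energy in electronic energy between the separate, relaxed molecules of the two sides at ωB97M-V/def2-TZVP//B3LYP-D3(BJ)/def2-SVP in the gas phase proved 14.8 kcal/mol too high.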